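`C[Si:8](C)(C)[CH2:4][C:2](c1cc(F)cc(F)c1)=[O:1]`

Si8-O1 has to be made and Si8-C4 has to be broken in the reaction as drawn, `C[Si:8](C)(C)[CH2:4][C:2](c1cc(F)cc(F)c1)=[O:1]>>C[Si:8](C)(C)[O:1][C:2](c1cc(F)cc(F)c1)=[CH2:4]`. The step drawn here, read from left to right, is a 1,3-shift of a silyl group from carbon to oxygen.

The reactant `C[Si:8](C)(C)[CH2:4][C:2](=[O:1])c1cc(F)cc(F)c1` is a ketone. Its carbonyl carbon C2 carries the doubly bonded oxygen O1, the methylene carbon C4 and a benzene ring. That ring has six carbons, and fluorine stands on the two positions meta to the ring carbon attached to C2. C4 bears two hydrogens and the silicon Si8, and Si8 bears three methyl groups. O1 is a terminal oxygen, bonded to C2 alone. The silicon therefore stands on the carbon next to the carbonyl carbon, and the atoms C4, C2 and O1 form the chain that separates its old partner from its new one. No formal charge is drawn on either side of the arrow, and both sides hold the same atoms.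

Four bonds change between the labelled atoms: Si8-C4 breaks, Si8-O1 forms, C4-C2 rises to a double bond and C2-O1 drops to a single bond. The three methyl groups stay on Si8, the two hydrogens stay on C4, and the benzene ring with its two fluorines stays on C2. The product `[CH2:4]=[C:2]([O:1][Si:8](C)(C)C)c1cc(F)cc(F)c1` is a silyl enol ether: O1 now bears the trimethylsilyl group, and C4 is a terminal methylene end.

B3LYP-D3(BJ)/def2-SVP, gas phase, for energies, geometries and harmonic frequencies alike; in this class one molecule passes through the saddle point, and both barriers count from the reactant at its lowest located minimum. Zero-point energy is what a molecule's vibrations keep at absolute zero; a barrier takes in its change from starting point to saddle point. A correction of -1.2 kcal/mol leads from 34.2 kcal/mol in electronic energy to 33.0 kcal/mol with zero-point energy. Four in five of 135 counted reactions of the class show a correction from -1.2 kcal/mol to -0.8 kcal/mol, median -1.0 kcal/mol. A margin of 0.2 kcal/mol around the electronic barrier less 1.0 kcal/mol took in at least four in five of these reactions: keep it for a further reaction. 34.2 kcal/mol less 1.0 kcal/mol leaves 33.2 kcal/mol; computed: 33.0 kcal/mol; the gap, 0.2 kcal/mol, lies inside the margin.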